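Read the groups off the drawing before anything else: `CCC/[C:8](C)=[S+:3]/[O-:2].C[C:7]#[C:9]C=O>>CCC[C@@:8]1(C)[S:3][O:2][C:7](C)=[C:9]1C=O`. On the left, C8 carries two carbon groups, a propyl chain and a methyl group, and no hydrogen. C8 is double-bonded to S3, S3 carries a formal positive charge, and O2, single-bonded to S3, carries a formal negative charge. The three atoms C8, S3 and O2 thus make a chain, with the two alkyl groups at its carbon end and the oxygen at its other end. The partner is an alkyne with an aldehyde group, `C[C:7]#[C:9]C=O`. Its triple bond joins C7 and C9. C7 bears a methyl group and C9 bears the aldehyde group, so each end of the triple bond has one carbon substituent and neither has a hydrogen.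

As drawn, from left to right, this step is a 1,3-dipolar cycloaddition of a sulfine (a thiocarbonyl oxide) to an alkyne.

Across the arrow, the ends of the chain go to the ends of the triple bond. C8 meets C9, the alkyne carbon with the aldehyde group, and O2 meets C7, the alkyne carbon with the methyl group. C8-C9 forms as a new bond, and O2-C7 forms as a new bond, which makes two bonds formed. C8-S3 drops to a single bond. C9-C7 drops to a double bond. S3 and O2 stay joined to each other as drawn, and in the product neither of them carries a formal charge.

The product, `CCC[C@@:8]1(C)[S:3][O:2][C:7](C)=[C:9]1C=O`, holds a five-membered ring. Going round it, the atoms are C8, S3, O2, C7 and C9, so the sulfur and the oxygen stand side by side in the ring, and C9 closes back onto C8. The methyl group stays on C7 and the aldehyde group stays on C9, now at the two ends of a ring double bond. C8 now bears four different groups: the propyl chain, the methyl group, S3 and C9. It is a stereocentre in the product, and the drawing gives it one definite configuration. Along the path, at the saddle point, the atoms C8, C9, C7, O2 and S3 stand in a ring of five atoms.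

A bond's progress is the share made of its change in Wiberg bond order from end to end of the path; the energies, electronic, in the gas phase, at B3LYP-D3(BJ)/def2-SVP, count from the complex of the two partners. This step's barrier is 18.0 kcal/mol and its reaction energy -56.8 kcal/mol. The saddle point in numbers: C8-C9 2.61 Å (bond order 0.18) and O2-C7 1.78 Å (bond order 0.51). There the two forming bonds have come 32% of their way on the mean; in its class, 405 steps computed alike, the median is 30% and eight of ten lie between 28% and 31%: this step lies at the upper edge of that span, within a point of its end. Up to a reaction energy of -57.5 kcal/mol, their median, these steps make up the more downhill half, with saddle points at a median of 29%; the other half at 30%: within a point of each other: in this class the two halves do not part; this step is of the less downhill half. Beside two other classes computed alike, from the most downhill on, each with its median reaction energy and the median of how far the bonds have come at its saddle points: this step's class, 405 steps: -57.5 kcal/mol, 30%; a 1,3-dipolar cycloaddition of a diazo compound to an alkene, 657 steps: -23.3 kcal/mol, 34%; a Nazarov cyclisation, 34 steps: -2.8 kcal/mol, 45%. Within 2 points of the median of this step's class: there lie eight of ten or more of its steps, and so much a next step of the class has to allow for. Oxidised sulfur needs a larger basis than def2-SVP. With the geometries unchanged, a better level, ωB97M-V/def2-TZVP, gives this step a barrier of 25.3 kcal/mol and a reaction energy of -49.3 kcal/mol. At ωB97M-V/def2-TZVP the median reaction energy for this step's class would be about -50 kcal/mol in place of -57.5 kcal/mol. At ωB97M-V/def2-TZVP the median reaction energy for the 1,3-dipolar cycloaddition of a diazo compound to an alkene would be about -31 kcal/mol in place of -23.3 kcal/mol.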